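Which groups sit on the reacting atoms? The diene `FC(F)(F)/[CH:3]=[CH:9]/[CH:2]=[CH2:6]` carries a trifluoromethyl group on its terminus C3, and its other terminus C6 is a methylene end. The dienophile `O=C/[CH:7]=[CH:4]/C(F)(F)F` carries a formyl group on C7 and a trifluoromethyl group on C4.

What must happen to them? Two bonds must form, and the termini can pair in two ways. The ortho paths join C6 to C4 and C3 to C7, as the exo ortho reaction shows: `FC(F)(F)/[CH:3]=[CH:9]/[CH:2]=[CH2:6].O=C/[CH:7]=[CH:4]/C(F)(F)F>>O=C[C@H:7]1[C@H:3](C(F)(F)F)[CH:9]=[CH:2][CH2:6][C@@H:4]1C(F)(F)F`. The meta paths join C6 to C7 and C3 to C4, as the endo meta reaction shows: `FC(F)(F)/[CH:3]=[CH:9]/[CH:2]=[CH2:6].O=C/[CH:7]=[CH:4]/C(F)(F)F>>O=C[C@H:7]1[CH2:6][CH:2]=[CH:9][C@@H:3](C(F)(F)F)[C@@H:4]1C(F)(F)F`. Whichever way the termini pair, C2-C9 rises to a double bond, and C9-C3, C6-C2 and C4-C7 each drop to a single bond. Each pairing comes in two forms, endo when the formyl group points towards the diene's two inner carbons and exo when it points away from them. In all four paths the reacting atoms form a ring of six atoms at the transition state.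

What could be said from the structures alone? The forecaster reasoned that the meta paths would place the two trifluoromethyl groups on adjacent carbons, and that this would be the worst arrangement here. The forecaster argued that the formyl group would polarize the dienophile and that C4 would prefer the terminus C6. The forecaster judged that both ortho paths would lie below both meta paths. The forecaster thought that each exo path would cost more than its endo partner, because the dienophile's trifluoromethyl group would then lie under the diene.

Unless something else is named, an energy here is an electronic energy at ωB97M-V/def2-TZVP on geometries from B3LYP-D3(BJ)/def2-SVP in the gas phase, and a barrier is counted from the separated molecules. As for the four barriers, the blind forecast that the barriers would rise in the order the endo ortho path, the exo ortho path, the endo meta path and the exo meta path holds as far as the calculation tells them apart: in rising order of the barrier in electronic energy above the separated molecules at ωB97M-V/def2-TZVP//B3LYP-D3(BJ)/def2-SVP in the gas phase: the endo ortho path, 13.9 kcal/mol; the exo ortho path, 15.2 kcal/mol; the exo meta path, 17.1 kcal/mol, and the endo meta path, 18.0 kcal/mol, about the same. The series spans a range of 4.1 kcal/mol between the lowest and the highest value of the barrier in electronic energy above the separated molecules at ωB97M-V/def2-TZVP//B3LYP-D3(BJ)/def2-SVP in the gas phase in the series.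

How do the pairs compare, one at a time? Within the ortho pair, the barrier in electronic energy above the separated molecules at ωB97M-V/def2-TZVP//B3LYP-D3(BJ)/def2-SVP in the gas phase of the endo ortho path lies 1.3 kcal/mol below that of the exo ortho path. The endo ortho path is favoured over the exo ortho path, of the paths computed. Turning to the endo meta path, the barrier in electronic energy above the separated molecules at ωB97M-V/def2-TZVP//B3LYP-D3(BJ)/def2-SVP in the gas phase of the endo meta path lies 4.1 kcal/mol above that of the endo ortho path. For the exo meta path, the barrier in electronic energy above the separated molecules at ωB97M-V/def2-TZVP//B3LYP-D3(BJ)/def2-SVP in the gas phase of the exo meta path lies 3.2 kcal/mol above that of the endo ortho path.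

Can the saddle points themselves tell the paths apart? A measure has to be fixed before that can be asked: by bond order is meant the Wiberg bond order in the IAO basis, at B3LYP-D3(BJ)/def2-SVP. With that settled, the transition state is early in all four paths.

How is the change shared between the two forming bonds on each path? C6-C4 stands at 44% of its change in bond order at the transition state of the exo ortho path, and C3-C7 stands at 25% of its change in bond order. Put as a comparison, at the transition state of the exo ortho path, C6-C4 is further along than C3-C7. C6-C4 stands at 42% of its change in bond order at the transition state of the endo ortho path, and C3-C7 stands at 23% of its change in bond order. The same question for this pair of bonds has its answer too: at the transition state of the endo ortho path, C3-C7 is less advanced than C6-C4. C6-C7 stands at 29% of its change in bond order at the transition state of the endo meta path, and C3-C4 stands at 39% of its change in bond order. C6-C7 stands at 29% of its change in bond order at the transition state of the exo meta path, and C3-C4 stands at 42% of its change in bond order.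

What of the balance between the forming bonds across all four paths? In rising order of the synchronicity at the transition state: the endo ortho path, 0.71, and the exo ortho path, 0.73, about the same; the exo meta path, 0.82, and the endo meta path, 0.86, about the same.

That leaves the products, each a six-membered ring as drawn. How do the four paths end? In rising order of the reaction energy in electronic energy between the separate, relaxed molecules of the two sides at ωB97M-V/def2-TZVP//B3LYP-D3(BJ)/def2-SVP in the gas phase: the exo ortho path, -48.6 kcal/mol, and the endo ortho path, -47.9 kcal/mol, about the same; the endo meta path, -46.8 kcal/mol, and the exo meta path, -45.9 kcal/mol, about the same.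

Does the reaction energy go along with the barrier here?

Among the four paths, in every pair that differs in both, the lower barrier in electronic energy above the separated molecules at ωB97M-V/def2-TZVP//B3LYP-D3(BJ)/def2-SVP in the gas phase goes with the lower reaction energy between the separate, relaxed molecules of the two sides; in one further pair the barrier differs though the reaction energy does not.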